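How do I read this step, bond by bond, from the two starting molecules to the ring on the right of the drawing?

Start at the reactant end of the path, with the drawing in front of you: `O=[C:4]=[CH:1]Cl.CCOC[CH:5]=[O:9]>>CCOC[C@@H:5]1[C@@H:1](Cl)[C:4](=O)[O:9]1`.

Two molecules stand on the left. In the ketene, C4 carries a doubly bonded oxygen and is doubly bonded to C1, and C1 carries a chlorine and a hydrogen. In the other molecule, C5 is doubly bonded to O9, and C5 also carries a hydrogen and an ethoxymethyl group. On the right, `CCOC[C@H]1OC(=O)[C@@H]1Cl` holds a four-membered ring.

The step drawn here, read from left to right, is a [2+2] cycloaddition of a ketene with a carbonyl compound to a beta-lactone.

Now compare the two sides atom by atom. Two bonds form: C1-C5 and C4-O9. C1-C4 drops to a single bond, and C5-O9 drops to a single bond. Walk around the ring on the right and you pass C1, C4, O9 and C5, and then you are back at C1. Each atom keeps what it carried on the left: C4 its oxygen, now a carbonyl group outside the ring, C1 its chlorine, and C5 its ethoxymethyl group.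

The drawing leaves several things open, and those are the things to ask. Is there an intermediate on the way from left to right? Where on the path does the transition state lie, and how high is it? Do C1-C5 and C4-O9 change together or one after the other? And what do these two bonds look like further along?

We need a common footing for the numbers. The level is B3LYP-D3(BJ)/def2-SVP in the gas phase and the energies are given in electronic energy, unless something else is named; a barrier is counted from the complex of the two partners. For the bonds, the bond orders are of Wiberg's kind, in the IAO basis.

On the question of an intermediate, the path runs in one stage.

Now turn to the saddle point itself. The transition state comes at 31% of the stretch of the path in which the bonds change. That point stands at a 19.4 kcal/mol barrier in electronic energy above the complex of the two partners at B3LYP-D3(BJ)/def2-SVP in the gas phase. Beside it stands a 20.8 kcal/mol barrier in electronic energy above the complex of the two partners at ωB97M-V/def2-TZVP//B3LYP-D3(BJ)/def2-SVP in the gas phase. Judged by how far the bond changes have come, the transition state is early.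

Next comes the question of sequence, and for that you follow each new bond separately along the path. C1-C5 reaches half of its change at 44% of the stretch of the path in which the bonds change, and C4-O9 reaches half of its change at 35% of that stretch.

Now move past the transition state and look at the same two atom pairs, C1 with C5 and C4 with O9, along with the energy. At 50% of the stretch of the path in which the bonds change the electronic energy at B3LYP-D3(BJ)/def2-SVP in the gas phase is 13.1 kcal/mol above the complex of the two partners, with C1-C5 at 2.11 Å (bond order 0.59), C4-O9 at 1.49 Å (0.78).

Keep your eye on those two pairs and go on towards the close of the stretch. At 98% of that stretch the energy is -16.2 kcal/mol, with C1-C5 at 1.60 Å (bond order 0.93), C4-O9 at 1.38 Å (0.98). At 98% of that stretch the path is not yet at its end: the energy there lies 14.1 kcal/mol above the minimum at the product end of the path. The step as a whole has a -30.3 kcal/mol reaction energy in electronic energy between the minima at the two ends of the path at B3LYP-D3(BJ)/def2-SVP in the gas phase.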